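`[H]/N=[C:7](\[O:5]C)[N:8](C)[C:9](=C)C`

A ring of four reacting atoms, O5, C7, N8 and C9, marks the saddle point of `[H]/N=[C:7](\[O:5]C)[N:8](C)[C:9](=C)C>>C=[C:9](C)[O:5]C.C[N:8]=[C:7]=N`. What do the drawn structures demand of these atoms? In the reactant C7 carries O5 and N8, and N8 carries C9. A methyl group sits on O5 and stays there, and another sits on N8 and stays there. On the product side O5 is attached to C9. C9-O5 forms, N8-C9 and C7-O5 break, and N8-C7 rises to a double bond. One molecule becomes two.

The saddle point and the minima on both sides were optimised at B3LYP-D3(BJ)/def2-SVP in the gas phase, and every other level named here is a single point on those geometries. What has to be known first? How high does the saddle point stand, how far apart do the two ends of the path lie, and how much of each number belongs to the level? Barriers are counted from the minimum at the reactant end of the path; unless something else is named they are given in electronic energy, in the gas phase, at B3LYP-D3(BJ)/def2-SVP.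

The starting figure for the sceptic is a 79.0 kcal/mol barrier in electronic energy above the minimum at the reactant end of the path at B3LYP-D3(BJ)/def2-SVP in the gas phase. For the two ends of the path, the calculation has a reaction energy of 19.4 kcal/mol in electronic energy between the minima at the two ends of the path at B3LYP-D3(BJ)/def2-SVP in the gas phase.

What does the dispersion term contribute to that barrier? Next in line is the entry with the term left out, which carries a 79.0 kcal/mol barrier in electronic energy above the minimum at the reactant end of the path at B3LYP/def2-SVP//B3LYP-D3(BJ)/def2-SVP in the gas phase. Its counterpart for the two ends is a reaction energy of 18.1 kcal/mol in electronic energy between the minima at the two ends of the path at B3LYP/def2-SVP//B3LYP-D3(BJ)/def2-SVP in the gas phase. At B3LYP-D3(BJ)/def2-SVP, in electronic energy, the D3(BJ) dispersion term moves the barrier, counted from the minimum at the reactant end of the path, by 0.0 kcal/mol, which counts as about the same.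

What happens when functional and basis set both change? The saddle point now carries an 82.4 kcal/mol barrier in electronic energy above the minimum at the reactant end of the path at M06-2X/def2-TZVP//B3LYP-D3(BJ)/def2-SVP in the gas phase. The two ends stand at a reaction energy of 19.8 kcal/mol in electronic energy between the minima at the two ends of the path at M06-2X/def2-TZVP//B3LYP-D3(BJ)/def2-SVP in the gas phase. Going from B3LYP-D3(BJ)/def2-SVP to M06-2X/def2-TZVP//B3LYP-D3(BJ)/def2-SVP, in electronic energy in the gas phase, raises the barrier, counted from the minimum at the reactant end of the path, by 3.4 kcal/mol.

One further functional remains to be asked about, with that same basis set. Its entry for the saddle point is an 80.3 kcal/mol barrier in electronic energy above the minimum at the reactant end of the path at ωB97M-V/def2-TZVP//B3LYP-D3(BJ)/def2-SVP in the gas phase. For the two ends it is a reaction energy of 20.0 kcal/mol in electronic energy between the minima at the two ends of the path at ωB97M-V/def2-TZVP//B3LYP-D3(BJ)/def2-SVP in the gas phase. Going from B3LYP-D3(BJ)/def2-SVP to ωB97M-V/def2-TZVP//B3LYP-D3(BJ)/def2-SVP, in electronic energy in the gas phase, raises the barrier, counted from the minimum at the reactant end of the path, by 1.3 kcal/mol.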